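`O(c1[c:1]c(OCC=C)c(CN2CCC(CC2)O)cc1C(/C=C/c1c(Cl)cc(cc1)Cl)=O)C[CH:8]=[CH2:7]`

What happens at C1 in `O(c1[c:1]c(OCC=C)c(CN2CCC(CC2)O)cc1C(/C=C/c1c(Cl)cc(cc1)Cl)=O)C[CH:8]=[CH2:7]>>c1c(Cl)c(ccc1Cl)/C=C/C(c1cc(c(OCC=C)[c:1]2c1OC[C@H:8]2[CH2:7])CN1CCC(O)CC1)=O`, and how high is the barrier for it?

Let us begin with the drawing. C1 is a ring carbon that carries no hydrogen, and it bears the radical. Its two ring neighbours each carry an oxygen, and each of those oxygens holds an allyl group. On one of these arms a methylene group joins the oxygen to C8, the internal alkene carbon, and C7 is the terminal methylene. The ketone group and the nitrogen-bearing methylene group sit on other ring carbons. One bond has to form, C8-C1, and C8-C7 turns into a single bond. In the product C7 stands outside the new ring as a methylene end bearing the radical.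

The step is an attack of an aryl radical on an allyl group that makes a five-membered ring.

The forecaster reasoned that this radical should be very reactive, with its unpaired electron in an in-plane orbital of high s character. It reasoned that a strong sigma bond would form at the cost of an alkene pi bond. The forecaster expected an early attack from this. The forecaster thought that freezing the rotations of the arm should cost some entropy and add to the free energy barrier.

So how far apart are the two carbons at the saddle point? In the reactant the computation gives a C8-C7 length of 1.32 Å at the reactant end of the path. The optimised saddle point shows C8-C1 of length 2.29 Å at the saddle point, with C8-C7 of length 1.35 Å in the transition structure. For the forming bond, the guess of 2.30 Å for C8-C1 lay 0.01 Å too long. The new ring shows C8-C1 measuring 1.52 Å at the path's end, beside C8-C7 at 1.49 Å at the product end.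

Now to the energies. For these, barriers count from the reactant-side minimum, in gas-phase free energy (1 atm, 298 K, low modes treated after Grimme). The source of both energies and geometries is OrbMol v2, which is a neural network potential.

How high, then, is the barrier? The step carries a barrier of 5.9 kcal/mol. The blind guess of 6.0 kcal/mol for the barrier lay 0.1 kcal/mol too high. The whole step comes with a reaction energy of -29.4 kcal/mol, from one end of the path to the other. The path was followed from a single starting conformer. The potential stands in for ωB97M-V in def2-TZVPD.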